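Start with what sits on the reacting atoms. The nitrone `[CH2:1]=[N+:6]([O-:4])c1ccccc1` has a bare methylene carbon, C1, double-bonded to N6. N6 carries the phenyl ring and the negatively charged O4. The alkene `[CH2:8]=[CH:7]CC#N` has a free methylene end, C8, and an inner carbon, C7, which bears a cyanomethyl group; one saturated carbon stands between the double bond and the cyano group. In the step C1-C8 forms and O4-C7 forms, while C1-N6 drops to a single bond and C8-C7 drops to a single bond. The product `N#CC[C@H]1CCN(c2ccccc2)O1` is a saturated five-membered ring with the cyanomethyl group on the carbon next to oxygen. At the saddle point the reacting atoms form a ring of five atoms, in the endo arrangement.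

The forecaster reasoned that the cyano group would exert only a mild inductive pull and would not conjugate with the double bond. It reasoned that the barrier should therefore be like that of a plain terminal alkene. The forecaster thought that the phenyl group on nitrogen would spread out some of the nitrone's charge and should push the barrier up slightly. For the reaction energy, the forecaster argued that the change of pi bonds into two sigma bonds should release energy, and that the lost conjugation between nitrone and phenyl ring would trim the gain.

Now the energies, with one convention to fix: what follows is electronic energy at ωB97M-V/def2-TZVP on geometries from B3LYP-D3(BJ)/def2-SVP in the gas phase wherever nothing else is named, with each barrier counted from the separated molecules. For this saddle point the calculation finds a barrier of 8.8 kcal/mol in electronic energy above the separated molecules at ωB97M-V/def2-TZVP//B3LYP-D3(BJ)/def2-SVP in the gas phase. The blind forecast of 17.0 kcal/mol for the barrier in electronic energy above the separated molecules at ωB97M-V/def2-TZVP//B3LYP-D3(BJ)/def2-SVP in the gas phase came out 8.2 kcal/mol too high. The ring closure itself comes with a -40.4 kcal/mol reaction energy in electronic energy between the separate, relaxed molecules of the two sides at ωB97M-V/def2-TZVP//B3LYP-D3(BJ)/def2-SVP in the gas phase. On that side of the profile, the blind forecast of -26.0 kcal/mol for the reaction energy in electronic energy between the separate, relaxed molecules of the two sides at ωB97M-V/def2-TZVP//B3LYP-D3(BJ)/def2-SVP in the gas phase came out 14.4 kcal/mol too high.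

The same saddle point can be quoted in other kinds of energy. Zero-point energy is the vibrational energy that a molecule keeps even in its lowest vibrational state. Including it leads to a barrier of 10.5 kcal/mol in electronic energy with zero-point energy above the separated molecules at ωB97M-V/def2-TZVP//B3LYP-D3(BJ)/def2-SVP in the gas phase. The next kind is a barrier of 9.9 kcal/mol in enthalpy above the separated molecules at ωB97M-V/def2-TZVP//B3LYP-D3(BJ)/def2-SVP in the gas phase. Then comes a barrier of 23.3 kcal/mol in free energy (harmonic, 1 atm) above the separated molecules at ωB97M-V/def2-TZVP//B3LYP-D3(BJ)/def2-SVP in the gas phase. With the other treatment of the low modes one has a barrier of 24.4 kcal/mol in free energy (low modes after Grimme, 1 atm) above the separated molecules at ωB97M-V/def2-TZVP//B3LYP-D3(BJ)/def2-SVP in the gas phase. With the harmonic treatment and the other standard state the value is a barrier of 21.4 kcal/mol in free energy (harmonic, 1 M) above the separated molecules at ωB97M-V/def2-TZVP//B3LYP-D3(BJ)/def2-SVP in the gas phase.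

The last thing to vary is the level: keeping the structures of the saddle point and of the minima on both sides as B3LYP-D3(BJ)/def2-SVP gave them, the barrier in electronic energy above the separated molecules in the gas phase is 2.2 kcal/mol at B3LYP-D3(BJ)/def2-SVP, 7.5 kcal/mol at B3LYP-D3(BJ)/def2-TZVP, 1.2 kcal/mol at PBE0-D3(BJ)/def2-SVP, 5.8 kcal/mol at PBE0-D3(BJ)/def2-TZVP and 8.8 kcal/mol at ωB97M-V/def2-TZVP. Against the geometry's own level, in electronic energy in the gas phase, the change from B3LYP-D3(BJ)/def2-SVP to B3LYP-D3(BJ)/def2-TZVP//B3LYP-D3(BJ)/def2-SVP raises the barrier, counted from the separated molecules, by 5.3 kcal/mol. Likewise, in electronic energy in the gas phase, the change from B3LYP-D3(BJ)/def2-SVP to PBE0-D3(BJ)/def2-TZVP//B3LYP-D3(BJ)/def2-SVP raises the barrier, counted from the separated molecules, by 3.6 kcal/mol.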